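Student: How far off was a forecast for this step made from the structures alone, and in which direction?

Tutor: Let us begin with what the forecaster could see and what stayed hidden from it. It could see the structures, the bonds that change and what was asked, and it could see no number of the calculation. Put yourself in the same place. Here is the step as drawn: `CC(=O)[C:6](C)=[N+:9]=[N-:8].C[C:2]#[C:4]C1CCC1>>CC(=O)[C@@:6]1(C)[N:9]=[N:8][C:2](C)=[C:4]1C1CCC1`. As drawn, from left to right, this step is a 1,3-dipolar cycloaddition of a diazo compound to an alkyne. Partner A is `CC(=O)[C:6](C)=[N+:9]=[N-:8]`, which bears C6, N8 and N9, and partner B is `C[C:2]#[C:4]C1CCC1`, which bears C2 and C4.

Read the drawing slowly, atom by atom. In partner A, C6 carries a methyl group and an acetyl group, and it is joined to N9, which is joined to the terminal N8. Partner B is an internal alkyne: C2 carries a methyl group and C4 carries a cyclobutyl group. Two bonds form, C6-C4 and N8-C2, and they close a five-membered ring made of C6, N9, N8, C2 and C4. C6-N9 drops to a single bond. In the drawn product the ring holds a nitrogen-nitrogen double bond and a carbon-carbon double bond. The methyl group on C2 and the cyclobutyl group on C4 stay in place, and so do the two groups on C6. The drawing tells you which atoms meet, and it carries no number. Keep those labels in mind for what comes.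

The forecaster guessed three things: the barrier, the lengths of the two forming bonds at the transition state, and the look of that transition state. The forecaster reasoned that the acetyl group on C6 would pull electron density out of the diazo carbon. It thought that this pull would make partner A a reluctant partner. It reasoned that partner B would be neither strongly activated nor polarized because it bore only alkyl groups. The forecaster judged the barrier from that pairing of a reluctant dipole and an unactivated alkyne. For the geometry, the forecaster thought that the carbon end of partner A would be the more nucleophilic end of the dipole. It assumed that C4, with the larger substituent, would be the carbon better able to accept that attack. It expected C6-C4 to be the shorter of the two forming bonds for that reason. The forecaster concluded that those lengths and that barrier would mean a central transition state.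

Now to the calculation, one item at a time. Start at the saddle point itself, which has a single imaginary frequency of 436i cm-1. The path has a single stage.

What does the new carbon-carbon bond look like there? The optimised structure has C6-C4 measuring 2.31 Å at the transition state, and the forecast of 2.25 Å for C6-C4 was 0.06 Å too short, which counts as a hit. On the nitrogen side the saddle point shows N8-C2 measuring 2.18 Å. The forecast of 2.45 Å for N8-C2 was 0.27 Å too long. The guess that C6-C4 would be the shorter of the two forming bonds does not hold. For scale, the closed ring has C6-C4 measuring 1.51 Å at the product end of the path and N8-C2 measuring 1.43 Å.

Lengths are one measure of progress, and bond orders are another. Bond orders are Wiberg bond orders in the IAO basis, at B3LYP-D3(BJ)/def2-SVP. The bond order of C6-C4 at the transition state, 0.27, and that of N8-C2, 0.31, are about the same. The bonds that the two partners bring along stand at C6-N9 with a bond order of 1.23 at the transition state, C4-C2 with a bond order of 2.43 and N9-N8 with a bond order of 2.26. How far have the forming bonds come? On average the two forming bonds stand at 28% of their change in bond order, and N8-C2 and C6-C4 are about equally far along at the transition state. Where does that leave the saddle point on the path? The blind forecast that the transition state would be central does not hold: this is an early transition state.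

Turn now to the frontier orbitals of the two partners, where the gap from the HOMO of partner A to the LUMO of partner B at B3LYP-D3(BJ)/def2-SVP, 7.7 eV, is larger than the gap from the HOMO of partner B to the LUMO of partner A at B3LYP-D3(BJ)/def2-SVP, 4.7 eV.

The remaining questions concern energy. Unless something else is named, an energy here is an electronic energy at ωB97M-V/def2-TZVP on geometries from B3LYP-D3(BJ)/def2-SVP in the gas phase and a barrier is counted from the separated molecules. Bending the two partners into their saddle-point shapes has a price, and here the electronic distortion energy of partner A at B3LYP-D3(BJ)/def2-SVP in the gas phase, 21.3 kcal/mol, is larger than that of partner B, 12.7 kcal/mol. The two distorted partners then meet with an electronic interaction energy of -20.1 kcal/mol between the two distorted partners at the transition state at B3LYP-D3(BJ)/def2-SVP in the gas phase. Across the whole step the calculation finds a reaction energy of -49.4 kcal/mol in electronic energy between the separate, relaxed molecules of the two sides at ωB97M-V/def2-TZVP//B3LYP-D3(BJ)/def2-SVP in the gas phase.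

That leaves the climb itself. One figure for it is a barrier of 14.0 kcal/mol in electronic energy above the separated molecules at B3LYP-D3(BJ)/def2-SVP in the gas phase. The other figure is a barrier of 17.9 kcal/mol in electronic energy above the separated molecules at ωB97M-V/def2-TZVP//B3LYP-D3(BJ)/def2-SVP in the gas phase. The blind forecast of 24.0 kcal/mol for the barrier in electronic energy above the separated molecules at ωB97M-V/def2-TZVP//B3LYP-D3(BJ)/def2-SVP in the gas phase was 6.1 kcal/mol too high.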